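In `[CH2:4]=[S+:2][O-:7].C1C[CH:6]=[CH:9]C1>>C1C[C@H:6]2[CH2:4][S:2][O:7][C@H:9]2C1`, C4 carries two hydrogens, C6 and C9 carry one each, and a ring methylene group stands next to each of C6 and C9. The step drawn here, read from left to right, is a 1,3-dipolar cycloaddition of a sulfine (a thiocarbonyl oxide) to an alkene. The sulfine `[CH2:4]=[S+:2][O-:7]` is a chain of three atoms, C4, S2 and O7, with a double bond between C4 and S2, a formal positive charge on S2 and a formal negative charge on O7. The alkene `[CH:9]1=[CH:6]CCC1` is cyclopentene, a five-membered ring whose double bond joins C6 and C9. Two bonds form, C4-C6 and O7-C9. C4-S2 drops to a single bond, and C6-C9 drops to a single bond. In the product `C1C[C@H:6]2[CH2:4][S:2][O:7][C@H:9]2C1`, which bears no formal charge, C4, S2, O7, C9 and C6 make up a five-membered ring that shares two carbons, C6 and C9, with the carbocycle. A solvent model enters by single points alone, on the geometries optimised in the gas phase; every barrier here is an electronic energy at B3LYP-D3(BJ)/def2-SVP; a barrier is counted from the separated molecules. The path computed for this step runs through the endo saddle point, though the exo one is lower in energy. This step's barrier stands at 8.3 kcal/mol in the gas phase and at 9.0 kcal/mol in a conductor-like polarizable continuum model of toluene; the shift with the change of medium is +0.7 kcal/mol. Looking at all 492 counted steps of this class, the median of the shifts is +1.3 kcal/mol, and +0.7 kcal/mol to +1.9 kcal/mol is the span of eight in ten; this step belongs to those counted and lies at the lower edge of that span. With a further step of the class in view, the barrier in the gas phase plus 1.3 kcal/mol serves as the estimate of the one in the conductor-like model of toluene; the margin that goes with the estimate is 0.6 kcal/mol (so far does the span reach from its median); the margin takes up the spread of the shift: how near a continuum model comes to a real solvent is another matter. Carried out on this step, the rule gives 8.3 kcal/mol plus 1.3 kcal/mol, that is 9.6 kcal/mol; in the conductor-like model of toluene the calculation finds 9.0 kcal/mol, a distance of 0.6 kcal/mol, inside the margin; without the 1.3 kcal/mol of the rule the gap is 0.7 kcal/mol. Oxidised sulfur needs a larger basis than def2-SVP. B3LYP-D3(BJ)/def2-SVP puts this step's gas-phase barrier too low: on the same geometries ωB97M-V/def2-TZVP gives 19.5 kcal/mol.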